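At the reactant end of the path two separate molecules lie side by side and no bond between them exists. One is `CC(=O)[N-:4][N+:5](C)=[CH2:3]`, a chain in which the methylene carbon C3 is doubly bonded to the positively charged N5, which also carries a methyl group and is singly bonded to the negatively charged N4; N4 in turn bears the acetyl group. The other is `C/[CH:6]=[CH:9]/[N+](=O)[O-]`, an alkene with a methyl group on C6 and the nitro group on C9. The product `CC(=O)[N:4]1[N:5](C)[CH2:3][C@H:6](C)[C@H:9]1[N+](=O)[O-]` is a saturated ring of five atoms made up of C3, N5, N4, C9 and C6. Reading the two sides against each other gives the list of changes. C3-C6 forms and N4-C9 forms, and these are the two new bonds that close the ring. C3-N5 drops to a single bond, and C6-C9 drops to a single bond. Both formal charges of the three-atom chain are absent in the drawn product. The nitro group ends up on the ring carbon next to the acylated nitrogen, and the methyl group on the ring carbon next to the former methylene. The calculated transition state has the endo shape.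

Three things are open. How high is the climb from the paired reactants to the saddle point? Where on the path does that saddle point lie? And do the carbon-carbon and the nitrogen-carbon bond change together or one after the other?

Two conventions are needed for the walk along the path. For the energies, what follows is electronic energy at B3LYP-D3(BJ)/def2-SVP in the gas phase wherever nothing else is named, with each barrier counted from the complex of the two partners. For the bonding, the bond orders are of Wiberg's kind, in the IAO basis and the charges are IAO charges.

The place to look at the start is the pair of gaps between the ends of the three-atom chain and the two alkene carbons: at 2% of the stretch of the path in which the bonds change the electronic energy at B3LYP-D3(BJ)/def2-SVP in the gas phase is 2.3 kcal/mol above the complex of the two partners, with C3-C6 at 2.66 Å (bond order 0.09), N4-C9 at 2.62 Å (0.07).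

The next thing to look for is the top of the energy profile and the position of the saddle point on the stretch. In the calculation, the transition state lies at 34% of the stretch of the path in which the bonds change. The two gaps are worth reading again at that very place: at 34% of the stretch of the path in which the bonds change the electronic energy at B3LYP-D3(BJ)/def2-SVP in the gas phase is 6.9 kcal/mol above the complex of the two partners, with C3-C6 at 2.09 Å (bond order 0.43), N4-C9 at 2.39 Å (0.22). The climb comes out as a 6.9 kcal/mol barrier in electronic energy above the complex of the two partners at B3LYP-D3(BJ)/def2-SVP in the gas phase. A single-point energy on the same geometries yields an 11.6 kcal/mol barrier in electronic energy above the complex of the two partners at ωB97M-V/def2-TZVP//B3LYP-D3(BJ)/def2-SVP in the gas phase.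

Beyond the summit the eye goes back to the same two contacts, and to how the energy stands relative to the paired reactants: at 49% of the stretch of the path in which the bonds change the electronic energy at B3LYP-D3(BJ)/def2-SVP in the gas phase is 2.3 kcal/mol above the complex of the two partners, with C3-C6 at 1.78 Å (bond order 0.75), N4-C9 at 2.29 Å (0.34).

What remains is the question of sequence for the two ring-closing bonds, and each of them is now followed over the whole stretch. In the computed path C3-C6 reaches half of its change at 37% of the stretch of the path in which the bonds change, and N4-C9 reaches half of its change at 69% of that stretch. As for the sequence, along the path N4-C9 lags behind C3-C6.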